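`CCOC(=O)[C@H]1[C@H](C)[C@@H:9]2[N:8]=[N:1][C@@:4]1(C)[N:6]=[N:7]2`

The reactant is a bicyclic molecule with two bridgeheads, C4 and C9, joined by three bridges of two atoms each. C4 bears a methyl group, and its ring neighbours are N1, N6 and the carbon that carries the ethyl ester group. C9 bears a hydrogen, and its ring neighbours are N7, N8 and the carbon that carries the other methyl group. One bridge is N6 and N7, joined by a double bond; a second is N1 and N8, also joined by a double bond; the third is the pair of saturated carbons that carry the ester and methyl groups. Each bridgehead is thus bonded to two nitrogens and one carbon of the bridges. C4 carries no hydrogen, and C9 carries one.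

The step as drawn is `CCOC(=O)[C@H]1[C@H](C)[C@@H:9]2[N:8]=[N:1][C@@:4]1(C)[N:6]=[N:7]2>>CCOC(=O)[C@H]1[C@H](C)[CH:9]=[N:8][N:1]=[C:4]1C.[N:7]#[N:6]`. As drawn, from left to right, this step is a retro-Diels-Alder loss of dinitrogen from the bicyclic adduct of an azine and an alkene. Two bonds break, C4-N6 and N7-C9, and N6 and N7 leave as dinitrogen. In the drawing, C4-N1 and C9-N8 each rise to a double bond, N6-N7 rises to a triple bond, and N8-N1 drops to a single bond. The organic product is a six-membered ring that keeps the ester group and both methyl groups. The ethyl ester group and the two methyl groups are attached by no bond that breaks.

What follows is electronic energy at B3LYP-D3(BJ)/def2-SVP in the gas phase wherever nothing else is named, with each barrier counted from the minimum at the reactant end of the path. Bond orders are Wiberg bond orders in the IAO basis and charges are IAO charges. The bonds to watch on the path are those from C4 to N6 and from C9 to N7. At 25% of the stretch of the path in which the bonds change the electronic energy at B3LYP-D3(BJ)/def2-SVP in the gas phase is 9.1 kcal/mol above the minimum at the reactant end of the path, with C4-N6 at 1.80 Å (bond order 0.60), N7-C9 at 1.74 Å (0.65). Where does the transition state lie? The transition state is reached at 30% of the stretch of the path in which the bonds change. How high does that saddle point stand? The climb comes out as a 9.5 kcal/mol barrier in electronic energy above the minimum at the reactant end of the path at B3LYP-D3(BJ)/def2-SVP in the gas phase, set beside a 12.5 kcal/mol barrier in electronic energy above the minimum at the reactant end of the path at ωB97M-V/def2-TZVP//B3LYP-D3(BJ)/def2-SVP in the gas phase. How far have the two breaking bonds changed at that point? The two breaking bonds have made 42% of their change in bond order at the transition state, on average: by that measure (under 40% early, over 60% late) it is central; where it lies on the way, in per cent of the stretch, is another measure. Along the path the bonds change in one stage. The distances from C4 to N6 and from C9 to N7 are again the ones to read. At 98% of the stretch of the path in which the bonds change the electronic energy at B3LYP-D3(BJ)/def2-SVP in the gas phase is 19.7 kcal/mol below the minimum at the reactant end of the path, with C4-N6 at 2.46 Å (bond order 0.05), N7-C9 at 2.46 Å (0.05). The path goes on beyond the point at 98% of that stretch: the energy there is still 16.7 kcal/mol above the minimum at the product end of the path. The step comes with a reaction energy of -36.4 kcal/mol in electronic energy between the minima at the two ends of the path at B3LYP-D3(BJ)/def2-SVP in the gas phase.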